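A: In `C[C:5]#[N+:1][N-:7][C:4](c1ccc(Br)cc1)=[CH2:6]>>C[C:5]1=[N:1][N:7]=[C:4](c2ccc(Br)cc2)[CH2:6]1`, C5 carries a methyl group, C4 carries a para-bromophenyl group, and C6 is a methylene end. N1 bears the formal plus charge and N7 the formal minus charge. N7 links N1 to C4, and C5 is triple-bonded to N1. The chain C5, N1, N7, C4, C6 closes into a five-membered ring.

B: What has to change in the drawing?

A: C5-C6 forms. N7-C4 rises to a double bond and C4-C6 drops to a single bond, while C5-N1 goes from triple to double.

A: As drawn, from left to right, this step is a 1,5-electrocyclisation of an N-vinyl nitrile imine.

B: N7-N1 is drawn single on both sides. What does the calculation make of it? And how close are C5 and C6 at the saddle point?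

A: Distance comes first. The optimised structures show a C5-C6 distance of 2.41 Å at the transition state, then a C5-C6 distance of 1.50 Å at the product end of the path. For the bonding, the charges are IAO charges and the bond orders are of Wiberg's kind, in the IAO basis, at B3LYP-D3(BJ)/def2-SVP.

B: How far has the new bond come?

A: C5-C6 has covered 25% of the way to its product bond order at the transition state, with a C5-C6 bond order of 0.31. Next to it stand an N7-C4 bond order of 1.29 and a C4-C6 bond order of 1.51. The two bonds at N1 show a C5-N1 bond order of 2.06 and an N7-N1 bond order of 1.34.

B: What charge does each end of the new bond carry on the way there?

A: Along the path we have C5 with a charge of 0.02 e at the reactant end of the path, then C5 with a charge of 0.07 e at the transition state. The other end has C6 with a charge of -0.38 e at the reactant end of the path, then C6 with a charge of -0.39 e at the transition state.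

B: Where does the saddle point lie between the two ends, and does the path break into parts?

A: The saddle point is early, and the path has a single stage.

B: How high is the climb, and where does the step end?

A: What follows is electronic energy at ωB97M-V/def2-TZVP on geometries from B3LYP-D3(BJ)/def2-SVP in the gas phase wherever nothing else is named, with each barrier counted from the reactant at its lowest located minimum. For the climb, the calculation gives a barrier in electronic energy above the reactant at its lowest located minimum at ωB97M-V/def2-TZVP//B3LYP-D3(BJ)/def2-SVP in the gas phase that comes to 14.1 kcal/mol. For the whole step, the computed result is a -51.7 kcal/mol reaction energy in electronic energy between the separate, relaxed molecules of the two sides at ωB97M-V/def2-TZVP//B3LYP-D3(BJ)/def2-SVP in the gas phase.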